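How far have the new bonds come at the saddle point of this step?

The reaction as drawn is `C/[N+:1]([CH2-:7])=[CH:6]\[C:8](C)=O.CS[C:4]#[CH:5]>>CS[C:4]1=[CH:5][C@H:6]([C:8](C)=O)[N:1](C)[CH2:7]1`. The step drawn here, read from left to right, is a 1,3-dipolar cycloaddition of an azomethine ylide to an alkyne. Partner A is `[CH2-:7]/[N+:1](C)=[CH:6]/[C:8](C)=O`, which bears N1, C6, C7 and C8, and partner B is `[CH:5]#[C:4]SC`, which bears C4 and C5.

Start with partner A. N1 carries a methyl group and a formal positive charge. C7 is a methylene end with a formal negative charge, and C6 is double-bonded to N1 and bears the acetyl group through C8. In partner B, C4 carries the methylthio group and C5 carries a hydrogen.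

The product is drawn with a five-membered ring. Two bonds form, C6-C5 and C7-C4. C5-C4 is drawn triple in partner B and double in the product, and N1-C6 is drawn double in partner A and single in the product. One reacting carbon of each partner therefore has a group beside it: the acetyl group on C6 and the methylthio group on C4.

Are the two new bonds equally long at the saddle point? The optimised structure has C6-C5 at 2.42 Å and C7-C4 at 2.40 Å at the transition state. The product has C6-C5 at 1.52 Å at the product end of the path and C7-C4 at 1.51 Å.

How far has each bond come in electronic terms? Throughout this text, by bond order is meant the Wiberg bond order in the IAO basis, by charge the IAO charge, at B3LYP-D3(BJ)/def2-SVP. The saddle point has C6-C5 with a bond order of 0.23 at the transition state and C7-C4 with a bond order of 0.23. At the transition state, C6-C5 and C7-C4 are about equally far along, and the calculation assigns a synchronicity of 0.99 at the transition state.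

What of the other bonds around the reacting atoms? The same structure has C5-C4 with a bond order of 2.51 at the transition state, C6-C8 with a bond order of 1.15 and C7-N1 with a bond order of 1.41.

Where between reactant and product does this point lie? The two forming bonds have made 23% of their change in bond order on average. The transition state is early, and the path runs in one stage.

Which partner gives up electrons on the way there? Partner A has given up 0.14 e of charge at the transition state, and partner B has taken up 0.14 e of charge at the transition state.

How high is the step? For the energies, unless the sentence names something else, read every energy as electronic energy with zero-point energy at B3LYP-D3(BJ)/def2-TZVP on geometries from B3LYP-D3(BJ)/def2-SVP in the gas phase and every barrier as measured from the complex of the two partners. In the calculation the step has a barrier of 6.9 kcal/mol in electronic energy with zero-point energy above the complex of the two partners at B3LYP-D3(BJ)/def2-TZVP//B3LYP-D3(BJ)/def2-SVP in the gas phase.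

What does it cost to bend each partner into its shape at the saddle point? The electronic distortion energy of partner B at B3LYP-D3(BJ)/def2-SVP in the gas phase, 7.7 kcal/mol, is larger than that of partner A, 6.6 kcal/mol. Against that cost stands an electronic interaction energy of -15.6 kcal/mol between the two distorted partners at the transition state at B3LYP-D3(BJ)/def2-SVP in the gas phase.

Where does the step end? The path closes with a -55.1 kcal/mol reaction energy in electronic energy with zero-point energy between the minima at the two ends of the path at B3LYP-D3(BJ)/def2-TZVP//B3LYP-D3(BJ)/def2-SVP in the gas phase. For steps of this kind the more reliable ωB97M-V/def2-TZVP puts the reaction energy about 11 kcal/mol lower than B3LYP-D3(BJ)/def2-TZVP does, which would make it about -66 kcal/mol with zero-point energy for this step.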